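Imagine that you have nothing before you but the drawn structures. The forecaster thought at once of a four-centre process, and it reasoned that the orbitals in such a ring could not align well. Here is what it was looking at: the reactant `C[C:1](C)([CH:2]=O)[C:8](=O)[NH2:4]`, and on the other side the two products `C[C:1](C)=[C:8]=O` and `O=[CH:2][NH2:4]`.

What must change between these drawings? C1 is a carbon with two methyl groups, a formyl carbon C2 and an amide carbon C8. C1-C2 breaks. C8-N4 breaks. N4-C2 forms. C1-C8 rises to a double bond. The reacting atoms C1, C2, N4 and C8 form a ring of four atoms at the transition state.

How did the reasoning go on from there? The forecaster argued that the amide nitrogen would have to give up its conjugation with the neighbouring carbonyl group, and it expected this to add to the cost. It thought that the two methyl groups would help the developing double bond somewhat. The forecaster judged that this help would not be enough to bring the barrier away from what a four-centre process should demand. On the lengths, the forecaster reasoned that the carbon-carbon link was the weaker of the two breaking bonds, so it expected that one to be stretched further. The carbon-nitrogen bond was thought to keep some hold from the amide conjugation, and it should therefore be somewhat less extended. As for the look of the transition state, the forecaster expected both breaking bonds to be substantially stretched, and it guessed a central one.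

The energies are electronic energies at B3LYP-D3/TZVP in the gas phase, each side as the set optimised it, each molecule on its own: the energies and the saddle point come from the RGD1 data set, which assigned the saddle point to this reaction with a trained classifier and reports no path followed from it at a DFT level. Ours are the bond orders (Wiberg, IAO basis) and the IAO charges, at B3LYP-D3(BJ)/def2-SVP on the set's geometries.

Begin with the geometry of the ring. Where does the carbon-carbon bond stand? The optimised saddle point has a C1-C2 distance of 2.15 Å at the transition state, and the forecast of 2.15 Å for C1-C2 was exactly right, which counts as a hit. Now look at the amide side of the ring, where you find a C8-N4 distance of 1.57 Å. For this bond, the forecast of 1.88 Å for C8-N4 was 0.31 Å too long. The third side of the ring is the new bond, and the structure shows an N4-C2 distance of 1.63 Å.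

Lengths are one reading of the saddle point, bond orders are another. On the two breaking bonds: the bond order of C8-N4 at the transition state, 0.76, is larger than that of C1-C2, 0.37. The bond that gains double-bond character in the drawings appears as C1-C8 with a bond order of 1.24 at the transition state.

How far has each bond come in its own change? In shares of bond order, C1-C2 has made 62% of its change in bond order, and C8-N4 has made 38% of its change in bond order. For the forming bond, N4-C2 has made 56% of its change in bond order. You can also ask for one figure over all three: on average the three forming and breaking bonds stand at 52% of their change in bond order. On the position of the saddle point, the blind forecast that the transition state would be central holds: this is a central transition state.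

That leaves the energies. What does splitting the reactant into the two products cost? The calculation finds a 25.2 kcal/mol reaction energy. Seen from the other side, the back reaction meets a reverse barrier of 31.3 kcal/mol above the separate products. And how high is the climb in the forward direction? It comes out as a barrier of 56.5 kcal/mol above the reactant; the blind forecast of 58.0 kcal/mol for the barrier was 1.5 kcal/mol too high, which counts as a hit.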